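Which way round does the alkyne `C#COC` add to the nitrone `C=[N+]([O-])C1CC1`, and what separates the two orientations?

Both orientations begin from the same pair of molecules, and what differs is only which atom meets which. Let us read the pair with care. With labels, the nitrone is `C1CC1[N+:9](=[CH2:2])[O-:5]`: the methylene carbon C2 is double-bonded to N9, N9 carries the cyclopropyl ring and a formal positive charge, and O5 on N9 carries a formal negative charge. With labels, the alkyne is `CO[C:3]#[CH:4]`: C3 bears the methoxy group, C4 bears the hydrogen, and a triple bond joins them.

The nitrone offers its two ends, C2 and O5, and the alkyne offers C3 and C4. These four atoms can pair up in two ways, and each way closes a five-membered ring that contains N9.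

On the path named substituted carbon at carbon, the methoxy-bearing carbon meets the methylene carbon: C2-C3 forms and O5-C4 forms, and the product is `CO[C:3]1=[CH:4][O:5][N:9](C2CC2)[CH2:2]1`. On the path named substituted carbon at oxygen, the methoxy-bearing carbon meets the oxygen: C2-C4 forms and O5-C3 forms, and the product is `CO[C:3]1=[CH:4][CH2:2][N:9](C2CC2)[O:5]1`. Walk around the two rings and the difference is plain. In the product of the substituted carbon at oxygen path, C3 carries two oxygen atoms, the methoxy oxygen and O5. In the product of the substituted carbon at carbon path, O5 is bonded to C4, which keeps its hydrogen.

Some changes are shared. On both paths C2-N9 drops to a single bond, and the triple bond C3-C4 becomes a double bond. At the transition state on either path the reacting atoms form a ring of five atoms.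

Three questions stand open. What do the two saddle points have in common? How high is each barrier, counted from one zero? And do the charges on the reacting atoms differ between the two saddle points?

Start with the shape of the saddle points. By bond order is meant the Wiberg bond order in the IAO basis, by charge the IAO charge, at B3LYP-D3(BJ)/def2-SVP. In the calculation, the transition state is early in both paths, and the two paths are about the same in the mean share of their change in bond order that the two forming bonds have made and the synchronicity, all at the transition state.

Now the heights. A word on the energies comes ahead of them: barriers are counted from the separated molecules; unless something else is named they are given in electronic energy, in the gas phase, at ωB97M-V/def2-TZVP//B3LYP-D3(BJ)/def2-SVP. Following each path to its saddle point, from the substituted carbon at carbon path to the substituted carbon at oxygen path the barrier in electronic energy above the separated molecules at ωB97M-V/def2-TZVP//B3LYP-D3(BJ)/def2-SVP in the gas phase goes down by 2.6 kcal/mol, from 14.2 kcal/mol to 11.6 kcal/mol. The substituted carbon at oxygen path is favoured over the substituted carbon at carbon path, of the paths computed.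

Next come the two five-membered rings at the end of the paths: the reaction energy in electronic energy between the separate, relaxed molecules of the two sides at ωB97M-V/def2-TZVP//B3LYP-D3(BJ)/def2-SVP in the gas phase on the substituted carbon at oxygen path, -61.1 kcal/mol, is lower than that on the substituted carbon at carbon path, -55.0 kcal/mol. A second pair of barriers stands beside the one above: the barrier in electronic energy above the separated molecules at B3LYP-D3(BJ)/def2-SVP in the gas phase on the substituted carbon at oxygen path, 6.4 kcal/mol, is lower than that on the substituted carbon at carbon path, 9.3 kcal/mol.

Back to the saddle points, and to the atoms that are bonding. The transition state of the substituted carbon at carbon path shows a charge of -0.19 e on C2 at the transition state of the substituted carbon at carbon path, a charge of 0.11 e on C3 and a charge of -0.29 e on C4. The optimised structure on the other path shows a charge of -0.17 e on C2 at the transition state of the substituted carbon at oxygen path, a charge of 0.19 e on C3 and a charge of -0.34 e on C4.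

That leaves O5, the atom with the formal negative charge in the drawn nitrone. Set side by side, the charge on O5 at the transition state of the substituted carbon at carbon path, -0.43 e, is more positive than that at the transition state of the substituted carbon at oxygen path, -0.50 e. Does the charge on O5 at the transition state go along with the barrier in this pair? In this pair the lower barrier in electronic energy above the separated molecules at ωB97M-V/def2-TZVP//B3LYP-D3(BJ)/def2-SVP in the gas phase goes with the more negative charge on O5 at the transition state.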